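The forecaster had what any chemist has before touching a flask: the structures, the bonds that change, the level, the medium and the question. It had no number from the calculation, no length and no energy. The drawing it worked from is `COC(=O)[C@@H]1[C@H](c2ccco2)[C@H:7]2[C:2](=O)[O:1][C@@H:8]1[CH:6]=[CH:3]2>>O=[C:2]=[O:1].COC(=O)[C@@H]1[C@H](c2ccco2)[CH:7]=[CH:3][CH:6]=[CH:8]1`. The step drawn here, read from left to right, is a retro-Diels-Alder loss of carbon dioxide from the bicyclic adduct of a 2-pyrone and an alkene.

Read the reactant as a six-membered carbon ring with a bridge across it. The ring runs C7, C3, C6, C8, then the carbon with the ester group, then the carbon with the furyl group, and back to C7. C3 and C6 share the one double bond of that ring. The bridge is C2, with its carbonyl oxygen, and O1, tied to C7 through C2 and to C8 through O1. Two bonds break, C7-C2 and C8-O1, and the bridge leaves as `O=[C:2]=[O:1]`. What stays behind is the diene `COC(=O)[C@H]1[CH:8]=[CH:6][CH:3]=[CH:7][C@H]1c1ccco1`. In the ring, C7-C3 rises to a double bond and C6-C8 rises to a double bond, while C3-C6 drops to a single bond. In the departing piece, O1-C2 rises to a double bond.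

The forecaster expected a considerable driving force, since the step would release a very stable linear molecule and leave a conjugated diene. The forecaster reasoned that the ester and furyl groups would affect the barrier only slightly. The forecaster concluded that the extrusion would need heating and should then go readily. On the two bonds, C7-C2 should stretch more than C8-O1, since breaking it would gain the most from forming the linear system. The forecaster assumed that C8-O1 would lag somewhat. The forecaster judged that a moderately exothermic step with a barrier of this kind should give a central transition state.

Now for the calculation. The level is ωB97M-V/def2-TZVP//B3LYP-D3(BJ)/def2-SVP in the gas phase and the energies are given in electronic energy, unless something else is named; a barrier is counted from the minimum at the reactant end of the path. The first thing to settle is the energy of the whole change, and the calculation puts the step at a -5.0 kcal/mol reaction energy in electronic energy between the minima at the two ends of the path at ωB97M-V/def2-TZVP//B3LYP-D3(BJ)/def2-SVP in the gas phase. Next comes the climb. With the saddle point and the minima on both sides kept as optimised at B3LYP-D3(BJ)/def2-SVP, the barrier in electronic energy above the minimum at the reactant end of the path in the gas phase comes to 33.6 kcal/mol at B3LYP-D3(BJ)/def2-SVP, 32.8 kcal/mol at B3LYP/6-31G(d), 32.8 kcal/mol at B3LYP-D3(BJ)/6-31G(d), 43.2 kcal/mol at M06-2X/6-31G(d) and 40.4 kcal/mol at ωB97M-V/def2-TZVP. The blind forecast of 33.0 kcal/mol for the barrier in electronic energy above the minimum at the reactant end of the path at ωB97M-V/def2-TZVP//B3LYP-D3(BJ)/def2-SVP in the gas phase came out 7.4 kcal/mol too low.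

The saddle point of this step has a single imaginary frequency of 485i cm-1, and of the stretching of the two breaking bonds in the imaginary mode, C7-C2 makes up 61%. Turn to the geometry of the two breaking bonds. The reactant has C7-C2 measuring 1.53 Å at the reactant end of the path and C8-O1 measuring 1.45 Å. The optimised saddle point has C7-C2 measuring 1.77 Å at the transition state. The forecast of 2.25 Å for C7-C2 came out 0.48 Å too long. The same structure has C8-O1 measuring 2.22 Å. The forecast of 2.05 Å for C8-O1 came out 0.17 Å too short.

What remains is the look of the transition state, and for that the lengths need bond orders beside them. Here charges are IAO charges and bond orders are Wiberg bond orders in the IAO basis, at B3LYP-D3(BJ)/def2-SVP. The path has a single stage. The bond order of C8-O1 at the transition state, 0.26, is smaller than that of C7-C2, 0.60. In the ring, the saddle point has a bond order of 1.26 for C7-C3 at the transition state, a bond order of 1.45 for C6-C8 and a bond order of 1.44 for C3-C6. The departing piece shows a bond order of 1.51 for O1-C2. C7-C2 has covered 36% of the way to its product bond order, and C8-O1 has covered 72% of the way to its product bond order. Along the path C7-C2 lags behind C8-O1, with a synchronicity of 0.67 at the transition state. The forecaster's guess that C7-C2 would stretch more and C8-O1 would lag does not hold. The two breaking bonds have made 54% of their change in bond order on average at the transition state. The blind forecast that the transition state would be central holds: this is a central transition state.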